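Start with the groups that sit on the reacting atoms in `CC(=O)c1ccc([C@@H:4]2[CH:9]=[CH:3][CH2:2][N:5]=[N:8]2)cc1>>CC(=O)c1ccc(/[CH:4]=[CH:9]/[CH:3]=[CH2:2])cc1.[N:5]#[N:8]`. The step drawn here, read from left to right, is a retro-Diels-Alder loss of dinitrogen from a 3,6-dihydropyridazine to a diene. The starting molecule is a six-membered ring of four carbons and two nitrogens. C4 bears one hydrogen and a benzene ring, and that benzene ring carries an acetyl group para to C4. C4 is a stereocentre, drawn as one single configuration. C2 is a methylene carbon with two hydrogens and no substituent. C4 is bonded to N8 and C2 to N5, and a double bond joins N5 and N8. The two nitrogens carry no hydrogen and no substituent. The other two ring atoms, C9 and C3, each carry one hydrogen and are joined by a double bond; C9 is the neighbour of C4, and C3 the neighbour of C2. Two bonds break: C4-N8 and C2-N5. N5-N8 rises to a triple bond, and the two nitrogens come away as dinitrogen, the other product. C4-C9 rises to a double bond, C3-C2 rises to a double bond, and C9-C3 drops to a single bond. The carbon product is an open chain, a diene, with the new double bonds at its two ends. C4 now bears the hydrogen, the acetyl-substituted benzene ring and a double bond to C9, drawn trans across that bond, and it has stopped being a stereocentre. C2 is now a terminal methylene. One level throughout, B3LYP-D3(BJ)/def2-SVP, geometries and harmonic frequencies included; 298.15 K, an ideal gas at 1 atm; in this class one molecule passes through the saddle point; each barrier is taken from the reactant at its lowest located minimum. A free energy of activation holds more than the electronic barrier: the changes in zero-point energy and thermal enthalpy, and the entropy change times minus the temperature. In free energy the barrier of this step reads 3.9 kcal/mol, in electronic energy 5.8 kcal/mol: they differ by the correction, -1.9 kcal/mol. The entropy term alone comes to -0.3 kcal/mol: a single molecule keeps its translation and nearly all its rotation on the way to the saddle point. The class is counted over 337 steps: their median correction is -1.9 kcal/mol, and four in five of them fall between -2.3 kcal/mol and -1.3 kcal/mol; the step told here lies inside that range. With only the electronic barrier of a further step in hand: take off 1.9 kcal/mol, keep 0.6 kcal/mol as margin; at least four of five counted steps lay inside. For this step the median correction gives 3.9 kcal/mol, the computed barrier 3.9 kcal/mol: a gap of 0.0 kcal/mol, inside the margin.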